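Four alkynes take up one and the same partner and close one and the same ring: which quantity at the transition state changes from member to member along with the barrier?

What do the members share? The partner that stays the same is `Cl[C:5]#[N+:2][N-:4]c1ccccc1`. Its chain runs from C5, which bears chlorine, through N2 to N4, which bears a phenyl ring. The hydroxymethyl member can stand for the reaction as drawn: `Cl[C:5]#[N+:2][N-:4]c1ccccc1.C[C:9]#[C:8]CO>>C[c:9]1[n:4](-c2ccccc2)[n:2][c:5](Cl)[c:8]1CO`. Two bonds form, C5-C8 and N4-C9. The new ring runs from N2 to N4, on to C9 and C8, then to C5 and back to N2. C5-N2, drawn triple in the partner, and C8-C9, drawn triple in the alkyne, both end up inside that ring, and so does N2-N4. All four members have a ring of five reacting atoms at the transition state.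

What differs, and where does it sit? The labels mean the same thing in all four members. C9 is the alkyne carbon that carries a methyl group and bonds to N4. C8 is the alkyne carbon that carries the varied group and bonds to C5. The group therefore stands directly on a reacting atom. The alkynes are `C[C:9]#[C:8]CO` for the hydroxymethyl member, `C[C:9]#[C:8]C(F)(F)F` for the trifluoromethyl member, `C[C:9]#[C:8]SC` for the methylthio member and `C[C:9]#[C:8]OC` for the methoxy member. Sorted by the atom bonded to C8, they fall into three groups: carbon in the hydroxymethyl and trifluoromethyl members, sulfur in the methylthio member and oxygen in the methoxy member.

How high is the climb? Barriers are counted from the complex of the two partners; unless something else is named they are given in electronic energy, in the gas phase, at ωB97M-V/def2-TZVP//B3LYP-D3(BJ)/def2-SVP. Start with the two members that have carbon on C8: in the calculation, the barrier in electronic energy above the complex of the two partners at ωB97M-V/def2-TZVP//B3LYP-D3(BJ)/def2-SVP in the gas phase for the trifluoromethyl member, 8.3 kcal/mol, is lower than that for the hydroxymethyl member, 10.1 kcal/mol. The members with sulfur and oxygen on C8 come next, and the computed result is that the barrier in electronic energy above the complex of the two partners at ωB97M-V/def2-TZVP//B3LYP-D3(BJ)/def2-SVP in the gas phase for the methylthio member, 10.8 kcal/mol, and that for the methoxy member, 11.7 kcal/mol, are about the same. The whole series spans a range of 3.4 kcal/mol between the lowest and the highest value of the barrier in electronic energy above the complex of the two partners at ωB97M-V/def2-TZVP//B3LYP-D3(BJ)/def2-SVP in the gas phase in the series.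

How far have the new bonds come at the saddle point? The charges are IAO charges and the bond orders are of Wiberg's kind, in the IAO basis, at B3LYP-D3(BJ)/def2-SVP. The transition state is early in all four members. For the members with carbon on C8, on average the two forming bonds stand at 13% of their change in bond order at the transition state of the hydroxymethyl member, and on average the two forming bonds stand at 12% of their change in bond order at the transition state of the trifluoromethyl member. For the other two, on average the two forming bonds stand at 13% of their change in bond order at the transition state of the methylthio member, and on average the two forming bonds stand at 12% of their change in bond order at the transition state of the methoxy member.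

How evenly do the two new bonds change? In rising order of the synchronicity at the transition state: the methoxy member, 0.75; the hydroxymethyl member, 0.82, and the trifluoromethyl member, 0.83, and the methylthio member, 0.84, about the same. Looking at the pair of bonds in single members, at the transition state of the hydroxymethyl member, C5-C8 and N4-C9 are about equally far along, and at the transition state of the trifluoromethyl member, C5-C8 and N4-C9 are about equally far along. With sulfur on C8, at the transition state of the methylthio member, C5-C8 and N4-C9 are about equally far along.

How long is the gap that the nitrogen end of the partner still has to close? The two members with carbon on C8 have an N4-C9 distance of 2.60 Å at the transition state of the hydroxymethyl member and an N4-C9 distance of 2.59 Å at the transition state of the trifluoromethyl member. The optimised structures of the other two have an N4-C9 distance of 2.56 Å at the transition state of the methylthio member and an N4-C9 distance of 2.73 Å at the transition state of the methoxy member.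

Now the reaction energy of the whole step, from the complex to the ring. In rising order of the reaction energy in electronic energy between the minima at the two ends of the path at ωB97M-V/def2-TZVP//B3LYP-D3(BJ)/def2-SVP in the gas phase: the methoxy member, -113.4 kcal/mol, and the trifluoromethyl member, -113.0 kcal/mol, about the same; the hydroxymethyl member, -110.9 kcal/mol, and the methylthio member, -109.9 kcal/mol, about the same. Does the reaction energy go along with the barrier here?

Among the four members, in two of the three pairs that differ in both, the lower barrier in electronic energy above the complex of the two partners at ωB97M-V/def2-TZVP//B3LYP-D3(BJ)/def2-SVP in the gas phase goes with the lower reaction energy between the minima at the two ends of the path, in the other one with the higher: the two do not go one way together; in one further pair the barrier differs though the reaction energy does not.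

Next comes the charge on the two alkyne carbons, beginning with C8, the atom that carries the varied group. In rising order of the charge on C8 at the transition state: the methylthio member, -0.24 e; the trifluoromethyl member, -0.15 e; the hydroxymethyl member, -0.09 e; the methoxy member, 0.10 e. Does the charge on C8 at the transition state go along with the barrier here?

Among the four members, in three of the four pairs that differ in both, the lower barrier in electronic energy above the complex of the two partners at ωB97M-V/def2-TZVP//B3LYP-D3(BJ)/def2-SVP in the gas phase goes with the more negative charge on C8 at the transition state, in the other one with the more positive.

Now C9, the carbon with the methyl group, which is the same in every member as drawn. In rising order of the charge on C9 at the transition state: the methoxy member, -0.12 e; the methylthio member, -0.04 e, and the hydroxymethyl member, -0.03 e, about the same; the trifluoromethyl member, 0.03 e. Does the charge on C9 at the transition state go along with the barrier here?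

Among the four members, in every pair that differs in both, the lower barrier in electronic energy above the complex of the two partners at ωB97M-V/def2-TZVP//B3LYP-D3(BJ)/def2-SVP in the gas phase goes with the more positive charge on C9 at the transition state.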